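What does the step `N#C[C:7]1(C#N)[CH2:3][N:5]1c1ccoc1>>N#C[C-:7](C#N)[N+:5](c1ccoc1)=[CH2:3]` do to its bonds, and how high is its barrier?

C7 carries two cyano groups on the one carbon and bears no hydrogen. C3 is a methylene carbon, with two hydrogens and no other substituent. N5 carries a furan ring, bonded through a ring carbon that is not itself bonded to the ring oxygen. The reactant contains a three-membered ring of two carbons and one nitrogen. Its ring atoms are C7, C3 and N5, and each of them is bonded to the other two by a single bond. N5 has three single bonds, to C7, to C3 and to the furan ring, and it bears no formal charge.

The product `[CH2:3]=[N+:5](c1ccoc1)[C-:7](C#N)C#N` is an open structure. C7 and C3 are no longer bonded to each other. N5 now stands between them as the link, still bonded to C7 and to the furan ring. Both cyano groups stay on C7, and the furan ring stays on N5. As drawn, N5 bears a formal positive charge and C7 a formal negative charge, and the molecule stays neutral overall.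

Read from these two drawings, the change is small in number. C7-C3 breaks, and N5-C3 rises to a double bond. No bond forms between atoms that were apart. In the electron bookkeeping of the drawings, the pair of C7-C3 stays on C7 as a lone pair, and the lone pair of N5 becomes the second bond to C3. The ring thus opens at the bond between its two carbons. The height of the barrier between the ring and the open form comes from the calculation.

Energies are electronic, at B3LYP-D3(BJ)/def2-SVP; the barrier is counted from the minimum at the reactant end of the path; each number in a solvent rests on single points at the gas-phase geometries and is set against the gas phase; 0.5 kcal/mol or less counts as about the same. In the calculation the ring opening faces a barrier of 24.8 kcal/mol in the gas phase. The conductor-like model lowers the barrier by 2.1 kcal/mol in acetonitrile and lowers it by 1.0 kcal/mol in toluene. SMD lowers the barrier by 1.9 kcal/mol in acetonitrile and lowers it by 1.2 kcal/mol in toluene. For each solvent the two continuum models, the conductor-like one and SMD, give barriers within 0.5 kcal/mol of each other. The charges are IAO charges. The labelled atoms are C7, the ring carbon with the two cyano groups, C3, the methylene carbon, and N5, the nitrogen with the furan ring; C7-C3 breaks, and N5-C3 rises to a double bond. The labelled atoms bear 0.14 e less charge, whatever its sign, at the transition state than at the reactant end of the path. In every 100 steps computed alike whose labelled atoms bear over 0.10 e less charge, signs aside, at the transition state, acetonitrile in the conductor-like model lowers the barrier in 31, raises it in 33 and leaves it about the same in 36: this step belongs to the 31 with the lower barrier; in SMD acetonitrile lowers this step's barrier. On the same geometries the more reliable ωB97M-V/def2-TZVP gives this step a gas-phase barrier of 32.7 kcal/mol.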